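Look at the bonds you have to make in `Fc1ccccc1[C:4]#[N+:6][CH2-:9].CN(C)[C:7]#[N:2]>>CN(C)[C:7]1=[N:2][CH2:9][N:6]=[C:4]1c1ccccc1F`: C4-C7 forms, and C9-N2 forms. Does anything break outright? As drawn, nothing does. C7-N2 is a triple bond in the cyano group on the left and a double bond in the ring on the right, and C4-N6 likewise drops from a triple to a double bond. On the left, C4 carries the fluorinated benzene ring, N6 bears a formal plus charge and C9, a methylene end, bears a formal minus charge. C7 carries the dimethylamino group. The product ring holds five atoms: C4, C7, N2, C9 and N6.

The step drawn here, read from left to right, is a 1,3-dipolar cycloaddition of a nitrile ylide to a cyano group.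

So what do you want to know? How high is the barrier to this ring, and how far does that number differ from level to level? The saddle point and the minima on both sides were optimised at B3LYP-D3(BJ)/def2-SVP, the geometry's own level. Every other level you meet today is a single point on those structures.

Unless something else is named, an energy here is an electronic energy at B3LYP-D3(BJ)/def2-SVP in the gas phase and a barrier is counted from the separated molecules.

The climb to the saddle point comes out as a 5.5 kcal/mol barrier in electronic energy above the separated molecules at B3LYP-D3(BJ)/def2-SVP in the gas phase. For the step as a whole, the calculation finds a -68.0 kcal/mol reaction energy in electronic energy between the separate, relaxed molecules of the two sides at B3LYP-D3(BJ)/def2-SVP in the gas phase.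

Now keep those structures and take the three remaining levels one after another, beginning with M06-2X/6-31G(d). What is the climb there? You get a 6.9 kcal/mol barrier in electronic energy above the separated molecules at M06-2X/6-31G(d)//B3LYP-D3(BJ)/def2-SVP in the gas phase. The whole step carries a -74.2 kcal/mol reaction energy in electronic energy between the separate, relaxed molecules of the two sides at M06-2X/6-31G(d)//B3LYP-D3(BJ)/def2-SVP in the gas phase. And the shift against the geometry's own level? From B3LYP-D3(BJ)/def2-SVP to M06-2X/6-31G(d)//B3LYP-D3(BJ)/def2-SVP the barrier, counted from the separated molecules, rises by 1.4 kcal/mol; both barriers are in electronic energy in the gas phase.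

Next comes M06-2X/6-311+G(d,p). Here the saddle point stands at an 8.2 kcal/mol barrier in electronic energy above the separated molecules at M06-2X/6-311+G(d,p)//B3LYP-D3(BJ)/def2-SVP in the gas phase. The two ends of the step are separated by a -69.0 kcal/mol reaction energy in electronic energy between the separate, relaxed molecules of the two sides at M06-2X/6-311+G(d,p)//B3LYP-D3(BJ)/def2-SVP in the gas phase. What is the shift this time? From B3LYP-D3(BJ)/def2-SVP to M06-2X/6-311+G(d,p)//B3LYP-D3(BJ)/def2-SVP the barrier, counted from the separated molecules, rises by 2.7 kcal/mol; both barriers are in electronic energy in the gas phase.

That leaves M06-2X/def2-TZVP. The same saddle point now gives you a 9.2 kcal/mol barrier in electronic energy above the separated molecules at M06-2X/def2-TZVP//B3LYP-D3(BJ)/def2-SVP in the gas phase. For the full step, the calculation on the same geometries yields a -67.4 kcal/mol reaction energy in electronic energy between the separate, relaxed molecules of the two sides at M06-2X/def2-TZVP//B3LYP-D3(BJ)/def2-SVP in the gas phase. And the last shift? From B3LYP-D3(BJ)/def2-SVP to M06-2X/def2-TZVP//B3LYP-D3(BJ)/def2-SVP the barrier, counted from the separated molecules, rises by 3.7 kcal/mol; both barriers are in electronic energy in the gas phase.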